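What happens when these two molecules react, `C/[N+:1]([CH2-:2])=[CH:9]\[C:5](C)=O.FC(F)[C:6]#[CH:7]>>C[N:1]1[CH2:2][C:6](C(F)F)=[CH:7][C@H:9]1[C:5](C)=O`, and how high is the barrier?

The forecaster's first thought on seeing these structures was that the ends C2 and C9 would be unequal. Before we follow that thought, let us read what is drawn. As drawn, from left to right, this step is a 1,3-dipolar cycloaddition of an azomethine ylide to an alkyne. Partner A is `[CH2-:2]/[N+:1](C)=[CH:9]/[C:5](C)=O`, which bears N1, C2, C5 and C9, and partner B is `[CH:7]#[C:6]C(F)F`, which bears C6 and C7. N1 stands between C2 and C9 and carries the formal positive charge, while C2 carries the formal negative charge. The acetyl group stands on C9 and the difluoromethyl group on C6. Two bonds form, C9-C7 and C2-C6. The product holds a five-membered ring with one nitrogen in it.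

Now take the forecaster's reasoning one point at a time. The forecaster reasoned that C2 would be the most nucleophilic site as a bare methylene end. It reasoned that the acetyl group would spread the charge at C9 into the carbonyl. The forecaster assumed that the difluoromethyl group would draw electrons from the alkyne. The forecaster expected a low barrier above the complex of the two partners because the dipole would be reactive and the alkyne activated. The forecaster judged that the transition state would be early with both forming bonds still long. C2-C6 should be the shorter of the two and C9-C7 the longer.

With those expectations set down, we can turn to the calculation. The setting, unless another is named: electronic energy, ωB97M-V/def2-TZVP//B3LYP-D3(BJ)/def2-SVP, the gas phase, with a barrier measured from the complex of the two partners. Let us walk along the path. Along the path the bonds change in one stage. The saddle point on that path has a single imaginary frequency of 280i cm-1. Its shape is s-cis: the oxygen of the non-reacting carbonyl group on C9 stands on the same side of its bond to C9 as the double bond C9-N1. C9-C7 makes up 34% of the stretching of the two forming bonds in the imaginary mode, and C2-C6 makes up 66% of the stretching of the two forming bonds in the imaginary mode.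

How high is the climb, then? It comes out as a 6.5 kcal/mol barrier above the complex of the two partners, in electronic energy at ωB97M-V/def2-TZVP//B3LYP-D3(BJ)/def2-SVP in the gas phase. The blind forecast of 10.0 kcal/mol for the barrier in electronic energy above the complex of the two partners at ωB97M-V/def2-TZVP//B3LYP-D3(BJ)/def2-SVP in the gas phase proved 3.5 kcal/mol too high. Over the whole path the calculation has a -72.0 kcal/mol reaction energy between the minima at the two ends of the path, in electronic energy at ωB97M-V/def2-TZVP//B3LYP-D3(BJ)/def2-SVP in the gas phase.

What does it cost to bend the two partners into their shapes at the saddle point? The electronic distortion energy of partner B at B3LYP-D3(BJ)/def2-SVP in the gas phase, 7.6 kcal/mol, is larger than that of partner A, 6.0 kcal/mol. On the other side of the ledger stands an electronic interaction energy of -15.7 kcal/mol between the two distorted partners at the transition state at B3LYP-D3(BJ)/def2-SVP in the gas phase.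

Now look at the two forming bonds themselves. The optimised structure has a C2-C6 distance of 2.39 Å at the transition state. The forecast of 2.25 Å for C2-C6 proved 0.14 Å too short, which counts as a hit. The second new bond stands at a C9-C7 distance of 2.47 Å. The forecast of 2.45 Å for C9-C7 proved 0.02 Å too short, which counts as a hit. The finished ring has a C9-C7 distance of 1.51 Å at the product end of the path and a C2-C6 distance of 1.51 Å.

Distances are one measure, and electrons give us another. By bond order is meant the Wiberg bond order in the IAO basis, by charge the IAO charge, at B3LYP-D3(BJ)/def2-SVP. Partner A has given up 0.15 e of charge at the transition state, and partner B has taken up 0.15 e of charge at the transition state. The forming bonds show a bond order of 0.21 for C9-C7 at the transition state and a bond order of 0.23 for C2-C6. Among their neighbours the same structure has a bond order of 2.60 for C7-C6 and a bond order of 1.42 for C2-N1.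

That leaves your last question to settle: how far along is the saddle point? C9-C7 has covered 21% of the way to its product bond order, and C2-C6 has covered 22% of the way to its product bond order. The two forming bonds have made 22% of their change in bond order on average. At the transition state, C2-C6 and C9-C7 are about equally far along. The blind forecast that the transition state would be early holds: this is an early transition state.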